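I start with the ring in which the bonds change, and I write the step out in full: `CO[C:2](=[CH2:9])[O:6][CH2:8][C:5](c1ccccc1)=[CH2:7]>>CO[C:2]([CH2:9][CH2:7][C:5](c1ccccc1)=[CH2:8])=[O:6]`. I walk round that ring from the methylene end C9: C9, C2, O6, C8, C5, C7, and back to C9. That makes six atoms. The methoxy group stays on C2 and the phenyl group stays on C5, both outside the ring.

C9 and C7 are the two methylene ends, unbonded on the left and joined on the right, so C9-C7 forms. O6-C8 breaks. Now the double bonds. C2-O6 rises to a double bond, and C2 becomes the carbon of the ester group. C8-C5 rises to a double bond, and C8 becomes the methylene end on the carbon with the phenyl group. C9-C2 drops to a single bond. C5-C7 drops to a single bond. The step drawn here, read from left to right, is a Claisen-type [3,3]-sigmatropic rearrangement of an allyl vinyl or allyl aryl ether, sulfide or amine. In the calculation, the six atoms lie in a chair at the saddle point.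

So I have one saddle point. What do I mean by its barrier? Which energy do I quote? Counted from where? How far does the number move when the structures stay and the method changes? I take these in turn.

I fix my convention now: unless something else is named, an energy here is an electronic energy at ωB97M-V/def2-TZVP on geometries from B3LYP-D3(BJ)/def2-SVP in the gas phase and a barrier is counted from the reactant at its lowest located minimum. This saddle point has a barrier that comes to 23.0 kcal/mol above the reactant at its lowest located minimum, in electronic energy at ωB97M-V/def2-TZVP//B3LYP-D3(BJ)/def2-SVP in the gas phase.

That is one number. I hold the structures and change the method. Keeping the structures of the saddle point and of the minima on both sides as B3LYP-D3(BJ)/def2-SVP gave them, the barrier in electronic energy above the reactant at its lowest located minimum in the gas phase is 18.8 kcal/mol at B3LYP-D3(BJ)/def2-SVP, 19.6 kcal/mol at PBE0-D3(BJ)/def2-TZVP, 22.4 kcal/mol at ωB97X-D/6-311+G(d,p), 24.6 kcal/mol at ωB97X-D/def2-SVP and 23.0 kcal/mol at ωB97M-V/def2-TZVP.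

Next I set each method against the one that made the structures. I note that going from B3LYP-D3(BJ)/def2-SVP to PBE0-D3(BJ)/def2-TZVP//B3LYP-D3(BJ)/def2-SVP, in electronic energy in the gas phase, moves the barrier, counted from the reactant at its lowest located minimum, by 0.8 kcal/mol: the two values count as about the same. I also note that going from B3LYP-D3(BJ)/def2-SVP to ωB97X-D/6-311+G(d,p)//B3LYP-D3(BJ)/def2-SVP, in electronic energy in the gas phase, raises the barrier, counted from the reactant at its lowest located minimum, by 3.6 kcal/mol. And going from B3LYP-D3(BJ)/def2-SVP to ωB97X-D/def2-SVP//B3LYP-D3(BJ)/def2-SVP, in electronic energy in the gas phase, raises the barrier, counted from the reactant at its lowest located minimum, by 5.8 kcal/mol.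

Now I turn to where the step leads, the open chain with the ester group at one end and the methylene end C8 at the other. The path closes with a -38.2 kcal/mol reaction energy between the minima at the two ends of the path, in electronic energy at B3LYP-D3(BJ)/def2-SVP in the gas phase. The step carries a -39.4 kcal/mol reaction energy between the minima at the two ends of the path, in electronic energy at ωB97M-V/def2-TZVP//B3LYP-D3(BJ)/def2-SVP in the gas phase.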